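The bonds to be made and broken stand in the labels of `Fc1c(F)c(F)c(CC[S@@H+:9][SiH2-:3])c(F)c1F>>Fc1c(F)c(F)c(CC[S:9][SiH3:3])c(F)c1F`: Si3-H9 has to form and S9-H9 has to break. As drawn, from left to right, this step is a shift of a hydrogen from sulfur to silicon in the Lewis adduct of a silylene with a single thiol molecule, the second half of the insertion into the S-H bond, computed in the gas phase. In the reactant, S9 carries a formal positive charge and three bonds: one to H9, one to Si3 and one to a methylene carbon. Si3 carries a formal negative charge and three bonds of its own: one to S9 and two to hydrogens that bear no label. The methylene carbon on S9 belongs to a two-carbon chain, whose other end is attached to a six-membered benzene ring. The other five ring carbons each bear a fluorine. In the product, Si3 has four bonds, three to hydrogens, the former H9 among them, and one to S9, and it bears no formal charge. S9 has two bonds, to Si3 and to the methylene carbon, and it too bears no formal charge. The molecule has a net charge of zero on both sides of the arrow. With three different partners at S9, the labelled reactant is drawn with a defined configuration at that atom; in the product, S9 has two partners and no such configuration is drawn. The structures are the gas-phase ones throughout, and a solvent model is laid on them in single-point calculations; all barriers rest on electronic energies from B3LYP-D3(BJ)/def2-SVP; barriers are heights above the reactant at its lowest located minimum. This step's barrier stands at 15.3 kcal/mol in the gas phase and at 17.4 kcal/mol in a conductor-like polarizable continuum model of toluene, and the shift is +2.1 kcal/mol. Looking at all 141 counted steps of this class, the shifts centre on a median of +2.0 kcal/mol, with eight of ten inside +1.5 kcal/mol to +2.4 kcal/mol; this step, itself counted, lies within that span. With a further step of the class in view, to get the barrier in the conductor-like model of toluene, add 2.0 kcal/mol to the one in the gas phase, the margin being 0.5 kcal/mol, the farthest that the span runs from its median; the margin is as wide as the shift scatters in the class and says nothing of a model's accuracy. Taking this step as the case, 15.3 kcal/mol plus 2.0 kcal/mol is 17.3 kcal/mol, while the conductor-like model of toluene gives 17.4 kcal/mol, so that 0.1 kcal/mol lies between the two, inside the margin; had nothing been added, 2.1 kcal/mol would lie between the two.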